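`C[C@H:1]1[CH:9]=[C:8](Cl)[CH2:3][O:2][C:5]1=O>>C/[CH:1]=[CH:9]\[C:8](Cl)=[CH2:3].O=[C:5]=[O:2]`

`C[C@@H:1]1[CH:9]=[C:8](C(F)(F)F)[CH2:3][O:2][C:5]1=O>>C/[CH:1]=[CH:9]\[C:8](C(F)(F)F)=[CH2:3].O=[C:5]=[O:2]`

Taken from left to right as drawn, each of the two reactions is a retro-hetero-Diels-Alder loss of carbon dioxide from a 3,6-dihydro-2-pyranone to a diene.

In the chloro member and the trifluoromethyl member alike, the left-hand side is one molecule: a six-membered ring with one ring oxygen, a ring carbonyl group, one ring double bond and a methyl substituent. The right-hand side of each holds two molecules, an open-chain diene bearing that methyl group, and carbon dioxide. Two ring bonds are gone on the right-hand side: C1-C5 breaks and C3-O2 breaks, and the ring is open. Carbon dioxide consists of C5, its carbonyl oxygen and O2, and O2-C5 rises to a double bond. The diene chain runs C1, C9, C8, C3; C1-C9 rises to a double bond, C8-C3 rises to a double bond, and C9-C8, the double bond of the ring, drops to a single bond. The one group changed is the substituent on C8: chlorine in the chloro member, the trifluoromethyl group in the trifluoromethyl member. On both sides of each reaction it sits on C8, an atom whose bonds change. That atom is next to C3, which loses its bond to O2, and next to C9. The bond C1-C5 lies further off, beyond C9.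

Structures are not part of the comparison: reactants and products are those optimised at B3LYP-D3(BJ)/def2-SVP for both levels; what is compared throughout is the electronic reaction energy in the gas phase; lower means further towards the negative; at 1.0 kcal/mol or less apart, two reaction energies are too close to call; either member's reaction energy is a difference between the separate, relaxed molecules of the two sides: right-hand side less left-hand side.

At B3LYP-D3(BJ)/def2-SVP the reaction energy of the chloro member is 2.3 kcal/mol and that of the trifluoromethyl member 3.4 kcal/mol; the chloro member's reaction energy is the lower of the two, by 1.1 kcal/mol.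

At ωB97M-V/def2-TZVP the chloro member shows a reaction energy of 3.1 kcal/mol, the trifluoromethyl member one of 2.3 kcal/mol: too close to call, the difference being 0.8 kcal/mol.

Subtracting the chloro member's reaction energy from the trifluoromethyl member's gives the energy of a formal exchange: the trifluoromethyl member's reaction forwards, the chloro member's backwards.

Between B3LYP-D3(BJ)/def2-SVP and ωB97M-V/def2-TZVP the shifts in reaction energy are +0.8 kcal/mol for the chloro member, -1.1 kcal/mol for the trifluoromethyl member: the difference goes from +1.1 kcal/mol to -0.8 kcal/mol, a change of 1.9 kcal/mol.

Within the class (388 counted pairs from 307 reactions), a reaction energy shifts by 1.3 kcal/mol in the median, a difference by 0.4 kcal/mol (sizes only); eight in ten differences change by 1.3 kcal/mol at most; ranking is possible at B3LYP-D3(BJ)/def2-SVP for 286 pairs: at ωB97M-V/def2-TZVP the ranking comes out the same in 255, opposite in none, too close to call in 31; this pair was itself counted for the class.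

If a pair is a new one of this class, carry the difference at B3LYP-D3(BJ)/def2-SVP over unchanged; eight times out of ten the difference at ωB97M-V/def2-TZVP lies within 1.3 kcal/mol of that; the ranking is kept in 255 of 286 ranked pairs; a difference changes by 0.4 kcal/mol in the median, a reaction energy on its own shifts by 1.3 kcal/mol: at least twice as much; what is measured is the change of level, not the error of either level.

For this pair the rule is off by 1.9 kcal/mol, a miss outside the 1.3 kcal/mol that covers eight pairs in ten; the chloro member lies lower at B3LYP-D3(BJ)/def2-SVP, while at ωB97M-V/def2-TZVP no lower member can be named.

How often such an estimate holds was counted on some computed cases of the class; for further cases it may hold less often.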